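`[CH:8]#[N+:9][CH2-:5].N#CC[CH:2]=[CH2:4]>>N#CC[C@@H:2]1[CH2:5][N:9]=[CH:8][CH2:4]1`

`[CH:8]#[N+:9][CH2-:5].C[Si](C)(C)O[CH:2]=[CH2:4]>>C[Si](C)(C)O[C@H:2]1[CH2:5][N:9]=[CH:8][CH2:4]1`

The two reactions shown share their class: either one, taken from left to right as drawn, is a 1,3-dipolar cycloaddition of a nitrile ylide to an alkene.

The single change between the two structures is the group on C2: cyanomethyl in the cyanomethyl member, trimethylsiloxy in the trimethylsiloxy member. The left-hand side of each reaction holds two molecules. One is the same nitrile ylide in both members, a chain with the hydrogen-bearing carbon C8 at one end, the positively charged N9 in the middle and the negatively charged methylene end C5 at the other. The second molecule is an alkene, whose double bond joins C2 to its terminal methylene carbon C4. The right-hand side holds one molecule, a five-membered ring of C2, C5, N9, C8 and C4. Two bonds form, C8-C4 and C5-C2, and C4-C2 drops to a single bond. The carbon-nitrogen triple bond of the left-hand side is a double bond on the right-hand side, and the formal charges are gone. In the cyanomethyl member, a methylene carbon stands directly on C2, an atom whose bonds change, and carries the cyano group one atom away from C2. In the trimethylsiloxy member, an oxygen stands directly on C2 and carries the silicon with its three methyl groups. Each group keeps this place on C2 on both sides, with C2 a ring carbon on the right-hand side.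

Both reaction energies are defined alike: the difference between the separate, relaxed molecules of the two sides, with the left-hand side subtracted; a difference of 1.0 kcal/mol or less is too close to call; above that, the lower reaction energy is the more negative or less positive one; the four numbers rest on the structures optimised at B3LYP-D3(BJ)/def2-SVP; neither the kind of energy nor the medium changes: each number is an electronic reaction energy in the gas phase.

The reaction energies at B3LYP-D3(BJ)/def2-SVP are -71.3 kcal/mol (the cyanomethyl member) and -68.3 kcal/mol (the trimethylsiloxy member): a difference of 3.0 kcal/mol, and the cyanomethyl member lies lower.

Taken at ωB97M-V/def2-TZVP, the reaction energy is -76.9 kcal/mol in the cyanomethyl member's case and -74.4 kcal/mol in the trimethylsiloxy member's; the cyanomethyl member's reaction energy is the lower of the two, by 2.5 kcal/mol.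

The difference, the trimethylsiloxy member's reaction energy less the cyanomethyl member's, is itself a reaction energy: that of a formal exchange, the trimethylsiloxy member's reaction run forwards and the cyanomethyl member's run backwards.

The step from B3LYP-D3(BJ)/def2-SVP to ωB97M-V/def2-TZVP changes the reaction energy of the cyanomethyl member by -5.6 kcal/mol and that of the trimethylsiloxy member by -6.1 kcal/mol; the difference between the two changes by 0.5 kcal/mol, from +3.0 kcal/mol to +2.5 kcal/mol.

From 315 reactions of this class 328 pairs were formed and counted: signs aside, the median is 6.4 kcal/mol for a reaction energy's shift and 0.5 kcal/mol for a difference's change, and 1.1 kcal/mol bounds the change in eight pairs out of ten; a lower member can be named at B3LYP-D3(BJ)/def2-SVP in 225 pairs: at ωB97M-V/def2-TZVP the same member is lower in 201, the other in none, and the call is too close in 24; the pairs counted for the class include this pair.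

Given a further pair from this class, no correction is applied: the difference at B3LYP-D3(BJ)/def2-SVP is taken over at ωB97M-V/def2-TZVP, and eight times out of ten that misses by 1.1 kcal/mol or less; the lower member stays the lower in 201 of 225 pairs that can be ranked; one reaction energy alone shifts by 6.4 kcal/mol in the median, at least double the 0.5 kcal/mol of a difference; what is measured is the change of level, not the error of either level.

In this pair the difference changes by 0.5 kcal/mol, within the rule's 1.1 kcal/mol; and the cyanomethyl member keeps the lower reaction energy from B3LYP-D3(BJ)/def2-SVP to ωB97M-V/def2-TZVP.

How often such an estimate holds was counted on some computed cases of the class; for further cases it may hold less often.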